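The two reactants, `COC[C@@H:5]1[CH2:3][C:7](c2ccccc2)=[N:8]1` and `FC(F)(F)O[C@H:5]1[CH2:3][C:7](c2ccccc2)=[N:8]1`, are drawn with the same four-membered ring of three carbons and one nitrogen. In that ring, C7 carries a phenyl group and a double bond to N8, C3 is a methylene, and C5 is the saturated carbon joined to both C3 and N8. The one change sits on C5. The methoxymethyl member has a methylene between C5 and its ether oxygen, whereas the trifluoromethoxy member has its oxygen bonded to C5 directly. In the ring opening, C3-C5 breaks, C3-C7 rises to a double bond, N8-C5 rises to a double bond, and C7-N8 drops to a single bond. The varied group therefore stands on an atom that loses a bond and gains double-bond character.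

From the structures one would expect the oxygen attached to C5 to be the decisive feature. The forecaster reasoned that C5 would turn electron-poor as C3-C5 stretches. It thought that a lone pair on the attached oxygen could feed density into that carbon. The trifluoromethyl group was thought to weaken this donation without removing it. The ether oxygen of the methoxymethyl group was expected to lie too far from C5 to take part. The forecaster expected the trifluoromethoxy member to have the lower barrier, and it also guessed the size of the gap.

In what follows, energies are given in electronic energy at ωB97M-V/def2-TZVP//B3LYP-D3(BJ)/def2-SVP in the gas phase, unless something else is named, and a barrier is counted from the reactant at its lowest located minimum. The blind forecast that the trifluoromethoxy member would have the lower barrier holds: the barrier in electronic energy above the reactant at its lowest located minimum at ωB97M-V/def2-TZVP//B3LYP-D3(BJ)/def2-SVP in the gas phase for the methoxymethyl member, 35.4 kcal/mol, is higher than that for the trifluoromethoxy member, 30.6 kcal/mol. As to the margin, the blind forecast of 4.0 kcal/mol for the gap by which the trifluoromethoxy member would lie below the other, both barriers taken in electronic energy above the reactant at its lowest located minimum at ωB97M-V/def2-TZVP//B3LYP-D3(BJ)/def2-SVP in the gas phase, came out 0.8 kcal/mol too small, which counts as a hit. In the calculation, the barrier in electronic energy above the reactant at its lowest located minimum at ωB97M-V/def2-TZVP//B3LYP-D3(BJ)/def2-SVP in the gas phase of the methoxymethyl member lies 4.8 kcal/mol above that of the trifluoromethoxy member.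

The next question concerns each member's transition state, beginning with the breaking bond, C3-C5. The charges are IAO charges and the bond orders are of Wiberg's kind, in the IAO basis, at B3LYP-D3(BJ)/def2-SVP. The transition state is central in both members, and the two members are about the same in the C3-C5 distance and the charge on C3, all at the transition state. The atom that carries the varied group comes next: the charge on C5 at the transition state of the trifluoromethoxy member, 0.21 e, is more positive than that at the transition state of the methoxymethyl member, 0.04 e.

The step ends at the open-chain products, `C=C(/N=C/COC)c1ccccc1` and `C=C(/N=C/OC(F)(F)F)c1ccccc1`, and there the reaction energy in electronic energy between the separate, relaxed molecules of the two sides at ωB97M-V/def2-TZVP//B3LYP-D3(BJ)/def2-SVP in the gas phase for the trifluoromethoxy member, -1.8 kcal/mol, is lower than that for the methoxymethyl member, 0.6 kcal/mol. For comparison, the barrier in electronic energy above the reactant at its lowest located minimum at B3LYP-D3(BJ)/def2-SVP in the gas phase for the methoxymethyl member, 33.6 kcal/mol, is higher than that for the trifluoromethoxy member, 27.1 kcal/mol.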